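At the reactant end of the path the drawing holds two separate molecules. One is `c1csc([C:5]#[N+:1][O-:6])c1`: a thiophene ring carries C5, C5 is joined to N1 by a triple bond, and N1 is joined to O6 by a single bond, with a formal positive charge on N1 and a formal negative charge on O6. The other is `O=[N+]([O-])[CH:7]=[CH2:2]`: C2 is a terminal methylene end, double-bonded to C7, and C7 holds one hydrogen and the nitro group.

The whole change is `c1csc([C:5]#[N+:1][O-:6])c1.O=[N+]([O-])[CH:7]=[CH2:2]>>O=[N+]([O-])[C@@H:7]1[O:6][N:1]=[C:5](c2cccs2)[CH2:2]1`.

As drawn, from left to right, this step is a 1,3-dipolar cycloaddition of a nitrile oxide to an alkene.

Two bonds form, C5-C2 and O6-C7. They close a ring of five atoms in the product `O=[N+]([O-])[C@H:7]1[CH2:2][C:5](c2cccs2)=[N:1][O:6]1`, running O6, N1, C5, C2, C7 and back to O6. The thiophene ring stays on C5 and the nitro group stays on C7. In the drawing C5-N1 ends as a double bond, and C2-C7 drops to a single bond.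

What stays open is where the transition state lies, how high it stands, and how the two new bonds share the path. For the energies ahead, here the level is B3LYP-D3(BJ)/def2-SVP in the gas phase, energies are told in electronic energy and a barrier is measured from the complex of the two partners, save where something else is named. Charges are IAO charges and bond orders are Wiberg bond orders in the IAO basis.

The distances to watch are C5-C2 and O6-C7. What do they measure at the opening of the stretch in which they change? Once 2% of the stretch of the path in which the bonds change lies behind, the electronic energy at B3LYP-D3(BJ)/def2-SVP in the gas phase has come to 7.7 kcal/mol above the complex of the two partners; C5-C2 measures 2.55 Å (bond order 0.07), O6-C7 measures 2.64 Å (0.05).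

Where on that stretch does the transition state lie? The transition state lies at 34% of the stretch of the path in which the bonds change.

How high does the transition state stand? The calculation gives a 13.5 kcal/mol barrier at B3LYP-D3(BJ)/def2-SVP in the gas phase, in electronic energy, above the complex of the two partners; beside it stands a 15.7 kcal/mol barrier at ωB97M-V/def2-TZVP//B3LYP-D3(BJ)/def2-SVP in the gas phase, in electronic energy, above the complex of the two partners.

How far have the two forming bonds come, on the whole, at the transition state? At the transition state the two forming bonds stand, on average, at 27% of their change in bond order; under 40% counts as early and over 60% as late, so it is early; the per cent of the stretch measures something else, the place on the way.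

Do C5-C2 and O6-C7 change together or one after the other? Along the path O6-C7 lags behind C5-C2. C5-C2 reaches half of its change at 44% of the stretch of the path in which the bonds change, and O6-C7 reaches half of its change at 61% of that stretch. Along the path the bonds change in one stage.

The bonds to look at here are C5-C2 and O6-C7. Once 73% of the stretch of the path in which the bonds change lies behind, the electronic energy at B3LYP-D3(BJ)/def2-SVP in the gas phase has come to 7.7 kcal/mol below the complex of the two partners; C5-C2 measures 1.65 Å (bond order 0.88), O6-C7 measures 1.94 Å (0.62). From the point at 73% of that stretch the energy has 29.3 kcal/mol yet to fall to the minimum at the product end of the path. The calculation finds a -37.0 kcal/mol reaction energy at B3LYP-D3(BJ)/def2-SVP in the gas phase, in electronic energy, between the minima at the two ends of the path. With the geometries unchanged, a better level, ωB97M-V/def2-TZVP, gives this step a reaction energy of -46.8 kcal/mol.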